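Reading `C[Si:4](C)(C)[C:6](c1cccc(Cl)c1)=[O:9]>>C[Si:4](C)(C)[O:9][C:6]c1cccc(Cl)c1` from left to right, Si4-O9 forms and Si4-C6 breaks, as the silicon moves from C6 across to O9. The starting molecule is an acylsilane, a ketone in which silicon takes the place of one of the two carbon groups on the carbonyl carbon. C6 is that carbonyl carbon, double-bonded to O9, and its two other neighbours are Si4 and a benzene ring. Si4 bears three methyl groups and sits directly on C6. The benzene ring carries one chlorine, placed meta to the ring carbon joined to C6, with hydrogens on the four other open ring positions. O9 is a terminal oxygen in the starting molecule, with C6 as its one partner. In the product, C6-O9 drops to a single bond, O9 bears the silicon, and C6 is left with two bonds, one to O9 and one to the ring, and no hydrogen: the product is a neutral siloxycarbene, with its divalent carbon at C6.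

48 reactions that we have computed ourselves make up a card (a summary in numbers, counted over reactions of one class) of this reaction's class: each is, as drawn, a 1,2-shift of silicon from carbon to oxygen in an acylsilane; all of them start from an acylsilane with three hydrogens or three methyl groups on silicon, or an acetylsilane with two hydrogens and a carbon group on silicon. Energies are electronic energies at ωB97M-V/def2-TZVP//B3LYP-D3(BJ)/def2-SVP in the gas phase; a barrier counts from the minimum at the reactant end of the path. 29.3 kcal/mol is the card's median barrier, and 27.7 kcal/mol to 30.5 kcal/mol holds eight of ten of its barriers. How far the median of the others carries as an estimate, the members show: left out in turn and given it, they are missed by 0.9 kcal/mol on the mean; for 85% of them it lies within two kcal/mol. The other members' median gives this reaction 29.3 kcal/mol. The barrier that the calculation finds for this reaction is 28.8 kcal/mol. This barrier lies inside the span in which eight of ten of the card's barriers lie. Estimate and calculation lie 0.5 kcal/mol apart, the estimate too high; on the mean the card errs by 0.9 kcal/mol, so this miss is the smaller. At the saddle point, eight of ten of the card's reactions show Si4-O9 at 1.81 Å to 1.89 Å; estimate 1.84 Å, calculation 1.88 Å; eight of ten of the card's reactions show Si4-C6 at 2.04 Å to 2.09 Å; estimate 2.06 Å, calculation 2.04 Å.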